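`N[CH:2]=[O:6].O[C:1]#[CH:9]`

Four atoms carry all the change in this step: C2 and O6 of `N[CH:2]=[O:6]`, and C1 and C9 of `O[C:1]#[CH:9]`, which at the saddle point form a ring of four reacting atoms. The whole step reads `N[CH:2]=[O:6].O[C:1]#[CH:9]>>N[C@H:2]1[O:6][C:1](O)=[CH:9]1`. C2 bears the amino group and is doubly bonded to O6; C1 bears the hydroxyl group and is triply bonded to C9, the terminal carbon of the alkyne. Two bonds form, C2-C9 and O6-C1. C2-O6 drops to a single bond, and the triple bond between the alkyne carbons is drawn as a double bond in `N[C@@H]1C=C(O)O1`, a four-membered ring holding one oxygen and three carbons.

The saddle point and the minima on both sides of it were optimised at B3LYP-D3(BJ)/def2-SVP in the gas phase. Every other level considered is a single point on those optimised structures. A barrier quoted for such a step is always a barrier at some level. What, then, does going to each of the other levels do to this one? And how high is the barrier at each of them?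

A convention comes before any energy: unless something else is named, an energy here is an electronic energy at B3LYP-D3(BJ)/def2-SVP in the gas phase, and a barrier is counted from the separated molecules.

The shifts are taken with the geometry's own level as the point of departure. Keeping the same basis set, going from B3LYP-D3(BJ)/def2-SVP to B3LYP/def2-SVP//B3LYP-D3(BJ)/def2-SVP, in electronic energy in the gas phase, raises the barrier, counted from the separated molecules, by 3.1 kcal/mol. For the next level, going from B3LYP-D3(BJ)/def2-SVP to M06-2X/def2-TZVP//B3LYP-D3(BJ)/def2-SVP, in electronic energy in the gas phase, raises the barrier, counted from the separated molecules, by 3.3 kcal/mol. For the remaining one, going from B3LYP-D3(BJ)/def2-SVP to ωB97M-V/def2-TZVP//B3LYP-D3(BJ)/def2-SVP, in electronic energy in the gas phase, moves the barrier, counted from the separated molecules, by 0.9 kcal/mol, which counts as about the same.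

These statements concern these levels and this one saddle point; which of them is right is a matter that single points on one set of structures leave open. The barriers themselves come in the same order of levels: with the saddle point and the minima on both sides kept as optimised at B3LYP-D3(BJ)/def2-SVP, the barrier in electronic energy above the separated molecules in the gas phase comes to 36.6 kcal/mol at B3LYP-D3(BJ)/def2-SVP, 39.7 kcal/mol at B3LYP/def2-SVP, 39.9 kcal/mol at M06-2X/def2-TZVP and 37.5 kcal/mol at ωB97M-V/def2-TZVP.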